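What stands at the reacting atoms of `[H]/N=[CH:1]\[C:3](=C)/[C:7](C)=[N:2]/O>>[H]/N=[CH:1]\[N:2](O)[C:7](C)=[C:3]=C`? C1 is an imine carbon: it bears one hydrogen and a double bond to a nitrogen that carries a hydrogen of its own. Its neighbour C3 bears a methylene end through a double bond. C7 bears a methyl group, and N2 bears a hydroxyl group; the double bond C7-N2 with that hydroxyl group on N2 is an oxime. One molecule enters this step and one leaves it, an isomer of the first.

What is called its class here: steps of two public data sets, computed anew, whose bonds form, break and change in order between the same elements and in the same pattern as this one's.

How are these groups linked in the reactant? The open chain runs from the imine nitrogen to C1, from C1 to C3, from C3 to C7 and from C7 to N2. C1 and N2 share no bond as drawn; they stand at the two ends of a stretch of four atoms, with C3 and C7 between them.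

Which bonds change? C1-N2 forms and C3-C1 breaks, so the imine unit passes from C3 to N2. C7-C3 rises to a double bond, and C7-N2 drops to a single bond.

What do the reacting atoms make at the saddle point? There C1, C3, C7 and N2 form a ring of four atoms.

What is new in the product? N2 now bears three groups: the hydroxyl group, C1 of the intact imine unit, and C7. C3 stands between two double bonds, one to C7 and one to the methylene end, and this makes an allene with the methyl group on C7.

Geometries from B3LYP-D3(BJ)/def2-SVP; on them electronic energies in the gas phase, barriers from the minimum at the reactant end of the path. 77.5 kcal/mol at M06-2X/def2-TZVP, 77.3 kcal/mol at ωB97M-V/def2-TZVP: this step's barrier moves by -0.2 kcal/mol between the two. That move has a median of -0.1 kcal/mol in its class (282 steps computed alike) and runs from -0.8 kcal/mol to +1.0 kcal/mol in eight of ten: this step lies inside that span. Between M06-2X/def2-TZVP and ωB97M-V/def2-TZVP the class's median move is small, -0.1 kcal/mol: on a next step of this class computed alike it is the allowance that counts: 1.1 kcal/mol around the barrier at M06-2X/def2-TZVP with the median added, as in eight of ten or more of these steps. For this step too the sum came within the allowance: 77.4 kcal/mol, 0.1 kcal/mol from its barrier at ωB97M-V/def2-TZVP; with nothing added the two barriers lie 0.2 kcal/mol apart; this step is one of the 282 steps counted.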